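On the alkene `COC(OC)[CH:2]=[CH2:3]`, C2 carries one hydrogen and a carbon bearing two methoxy groups, while C3 is a bare methylene end. In `[N-:1]=[N+:5]=[O:7]`, a chain of three atoms runs N1, N5, O7, with a formal negative charge on the end atom N1 and a formal positive charge on the central atom N5. The product as drawn is `COC(OC)[C@H:2]1[O:7][N:5]=[N:1][CH2:3]1`. As drawn, from left to right, this step is a 1,3-dipolar cycloaddition of nitrous oxide to an alkene.

Two bonds are new on the product side. O7-C2 forms between the oxygen end of nitrous oxide and the alkene carbon that bears the side chain, and N1-C3 forms between the nitrogen end and the methylene end. The C2-C3 double bond of the alkene drops to a single bond, and O7-N5 drops to a single bond as well. The drawing breaks no bond outright: the two molecules add into one, with no atom left over. That one molecule is a five-membered ring of one oxygen, two nitrogens and two carbons, and it is neutral, with neither formal charge on N1 or N5. C2 now bears four different groups and is drawn with one defined configuration.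

Each reaction energy is taken between the separate, relaxed molecules of the two sides; electronic energies in the gas phase are used throughout; the geometries come from B3LYP-D3(BJ)/def2-SVP and stay the same at both levels. At M06-2X/def2-TZVP this step's reaction energy is -13.5 kcal/mol; at ωB97M-V/def2-TZVP it is -15.5 kcal/mol; that is a shift of -2.0 kcal/mol. In this class, with 152 steps counted, the shift has a median of -2.5 kcal/mol, eight of ten from -3.0 kcal/mol to -1.8 kcal/mol; among those counted, this step lies inside that span. Given a further step of the class, the class's rule gives its reaction energy at ωB97M-V/def2-TZVP as the one at M06-2X/def2-TZVP less 2.5 kcal/mol, usually to within 0.7 kcal/mol (how far the span above reaches from its median); that margin is on the change of level alone. This step by the rule: -13.5 kcal/mol less 2.5 kcal/mol comes to -16.0 kcal/mol, against -15.5 kcal/mol at ωB97M-V/def2-TZVP; the difference, 0.5 kcal/mol, is inside the margin.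

How often such an estimate holds was counted on some computed cases of the class; for further cases it may hold less often.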